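`CC/[CH:4]=[CH:6]/[CH:7]=[CH2:8].O=[N+]([O-])[C:9]#[C:3]C(F)(F)F>>CC[C@@H:4]1[CH:6]=[CH:7][CH2:8][C:9]([N+](=O)[O-])=[C:3]1C(F)(F)F`

`CO/[CH:4]=[CH:6]/[CH:7]=[CH2:8].O=[N+]([O-])[C:9]#[C:3]C(F)(F)F>>CO[C@H:4]1[CH:6]=[CH:7][CH2:8][C:9]([N+](=O)[O-])=[C:3]1C(F)(F)F`

The pair shown is made of two reactions of a single class: each time, from left to right as drawn, a Diels-Alder reaction with an alkyne as the dienophile.

One swap separates the two: the group on C4 is ethyl in the ethyl member and methoxy in the methoxy member, attached through its oxygen. On the left-hand side of each reaction stand two separate molecules. One is an open-chain diene, with double bonds at C6-C4 and C8-C7 and a single bond at C7-C6; C4 is one chain end and bears the varied group, and C8 is the other, a methylene end. The other molecule is the alkyne, with a triple bond at C9-C3, a nitro group on C9 and a trifluoromethyl group on C3. On the right-hand side stands one molecule, a six-membered ring running C4, C6, C7, C8, C9, C3. Bonds that the right-hand side has and the left-hand side lacks, in both members: C8-C9 and C4-C3, each a new bond. Gone are the double bonds at C6-C4 and C8-C7: each drops to a single bond. C7-C6 rises to a double bond, and C9-C3 is double where it was triple. Note for later: the varied group sits directly on C4, an atom whose bonds change, on both sides. On the right C4 is a ring carbon holding the group and one hydrogen.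

A difference of 1.0 kcal/mol or less is too close to call; above that, the lower reaction energy is the more negative or less positive one; structures are not part of the comparison: reactants and products are the gas-phase ones in both media; what is compared throughout is the electronic reaction energy at B3LYP-D3(BJ)/def2-SVP; right-hand side less left-hand side, taken between the separate, relaxed molecules of the two sides: that is either member's reaction energy.

In the gas phase the reaction energy of the ethyl member is -86.5 kcal/mol and that of the methoxy member -80.3 kcal/mol; the two differ by 6.2 kcal/mol, with the ethyl member the lower.

For the reaction energy in a conductor-like polarizable continuum model of acetonitrile the calculation returns -87.1 kcal/mol for the ethyl member and -81.0 kcal/mol for the methoxy member: a difference of 6.1 kcal/mol, and the ethyl member lies lower.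

The methoxy member's reaction energy less the ethyl member's equals the energy of an exchange on paper, in which the methoxy member's reaction runs forwards and the ethyl member's backwards.

As the medium changes, the ethyl member's reaction energy shifts by -0.6 kcal/mol, the methoxy member's by -0.7 kcal/mol; the difference between the two changes by 0.1 kcal/mol, from +6.2 kcal/mol to +6.1 kcal/mol.

For this class the count runs over 112 pairs, which draw on 157 reactions: a reaction energy shifts by 1.0 kcal/mol in the median, a difference by 0.4 kcal/mol (sizes only); eight in ten differences change by 0.9 kcal/mol at most; ranking is possible in the gas phase for 92 pairs: in the conductor-like model of acetonitrile the ranking comes out the same in 84, opposite in none, too close to call in 8; the pairs counted for the class include this pair.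

If a further pair from the class is to be judged, no correction is applied: the difference in the gas phase is taken over in the conductor-like model of acetonitrile, and eight times out of ten that misses by 0.9 kcal/mol or less; in 84 of the 92 ranked pairs the lower member stays the same; one reaction energy alone shifts by 1.0 kcal/mol in the median, at least double the 0.4 kcal/mol of a difference; whether the continuum model is right in itself, these counts do not say.

The rule, applied to this pair, misses by 0.1 kcal/mol, within the 0.9 kcal/mol allowed; the ethyl member stays the lower member, in the gas phase and in the conductor-like model of acetonitrile.

How often such an estimate holds was counted on some computed cases of the class; for further cases it may hold less often.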